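The question is how high the barrier of the step below stands at six levels of theory, and what each level does to it beside the level of the optimised structures.

The step as drawn is `COC(=O)O[c:1]1[cH:6][cH:13][c:9]([O:11][CH2:10][CH:3]=[CH2:5])[cH:2][cH:8]1>>COC(=O)O[C:1]1=[CH:6][C@H:13]([CH2:5][CH:3]=[CH2:10])[C:9](=[O:11])[CH:2]=[CH:8]1`. The reactant is a benzene ring with two groups across the ring from each other. C9 carries O11, and O11 carries the allyl chain C10, C3, C5, with C10 as the methylene next to the oxygen and C5 as the methylene end. C1 carries the oxygen of the methyl carbonate group. C13 and C2 stand next to C9, each with one hydrogen. C6 links C13 to C1, so C1 stands two bonds away from C13.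

In the product, C13 carries its hydrogen and the allyl group, now bound through C5, and C9 is a ketone carbon. The ring still has six atoms. Side by side, the two drawings show that C13-C5 forms and O11-C10 breaks. C9-O11 and C10-C3 rise to double bonds, and C3-C5 drops to a single bond. In the ring, C6-C1 and C8-C2 rise to double bonds, and C13-C6, C13-C9, C9-C2 and C1-C8 drop to single bonds.

As drawn, from left to right, this step is a Claisen-type [3,3]-sigmatropic rearrangement of an allyl vinyl or allyl aryl ether, sulfide or amine. At the saddle point the ring of the reacting atoms is a chair. The saddle point and the minima on both sides were optimised at B3LYP-D3(BJ)/def2-SVP, and every other level named below is a single point on those structures.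

What does each other level do to the barrier, and how high does the barrier stand at each level? The level is B3LYP-D3(BJ)/def2-SVP in the gas phase, the energies are given in electronic energy and a barrier is counted from the reactant at its lowest located minimum, unless something else is named.

The line of levels opens with another basis set and the dispersion term taken away, and with B3LYP-D3(BJ)/def2-SVP as the reference, B3LYP/6-31G(d)//B3LYP-D3(BJ)/def2-SVP gives a barrier, counted from the reactant at its lowest located minimum, that is 1.5 kcal/mol higher, in electronic energy in the gas phase. At B3LYP-D3(BJ)/def2-SVP, in electronic energy, the D3(BJ) dispersion term lowers the barrier, counted from the reactant at its lowest located minimum, by 3.5 kcal/mol. Three other functionals remain, each set against the same reference. For the first of them, with B3LYP-D3(BJ)/def2-SVP as the reference, M06-2X/6-311+G(d,p)//B3LYP-D3(BJ)/def2-SVP gives a barrier, counted from the reactant at its lowest located minimum, that is 5.7 kcal/mol higher, in electronic energy in the gas phase. For the second, with B3LYP-D3(BJ)/def2-SVP as the reference, PBE0-D3(BJ)/def2-SVP//B3LYP-D3(BJ)/def2-SVP gives a barrier, counted from the reactant at its lowest located minimum, that is 3.3 kcal/mol higher, in electronic energy in the gas phase. For the third, with B3LYP-D3(BJ)/def2-SVP as the reference, ωB97M-V/def2-TZVP//B3LYP-D3(BJ)/def2-SVP gives a barrier, counted from the reactant at its lowest located minimum, that is 5.8 kcal/mol higher, in electronic energy in the gas phase.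

The barriers themselves come in the same order of levels. Level after level on the same structures (the saddle point and the minima on both sides, from B3LYP-D3(BJ)/def2-SVP), the barrier in electronic energy above the reactant at its lowest located minimum in the gas phase reads 33.9 kcal/mol at B3LYP-D3(BJ)/def2-SVP, 35.4 kcal/mol at B3LYP/6-31G(d), 37.4 kcal/mol at B3LYP/def2-SVP, 39.6 kcal/mol at M06-2X/6-311+G(d,p), 37.2 kcal/mol at PBE0-D3(BJ)/def2-SVP and 39.7 kcal/mol at ωB97M-V/def2-TZVP.

Now the reaction energies, level by level in the same order. The line starts with a 10.2 kcal/mol reaction energy in electronic energy between the reactant and the product, each at its lowest located minimum at B3LYP-D3(BJ)/def2-SVP in the gas phase, and beside it stands an 11.2 kcal/mol reaction energy in electronic energy between the reactant and the product, each at its lowest located minimum at B3LYP/6-31G(d)//B3LYP-D3(BJ)/def2-SVP in the gas phase. Next come a 12.2 kcal/mol reaction energy in electronic energy between the reactant and the product, each at its lowest located minimum at B3LYP/def2-SVP//B3LYP-D3(BJ)/def2-SVP in the gas phase and a 10.4 kcal/mol reaction energy in electronic energy between the reactant and the product, each at its lowest located minimum at M06-2X/6-311+G(d,p)//B3LYP-D3(BJ)/def2-SVP in the gas phase. The line closes with a 10.2 kcal/mol reaction energy in electronic energy between the reactant and the product, each at its lowest located minimum at PBE0-D3(BJ)/def2-SVP//B3LYP-D3(BJ)/def2-SVP in the gas phase and an 8.8 kcal/mol reaction energy in electronic energy between the reactant and the product, each at its lowest located minimum at ωB97M-V/def2-TZVP//B3LYP-D3(BJ)/def2-SVP in the gas phase.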